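The opening thought on seeing the structures concerns two hydrogens on the move: `CCC[CH2:4][OH:9].C/[N:5]=[CH:7]/CCC#N>>CCC[CH:4]=[O:9].C[NH:5][CH2:7]CCC#N`. As drawn, from left to right, this step is an uncatalysed transfer of two hydrogens from an alcohol to an imine. Partner A is `CCC[CH2:4][OH:9]`, which bears H9, C4, H4 and O9, and partner B is `C/[N:5]=[CH:7]/CCC#N`, which bears N5 and C7. In partner A, a propyl chain stands on C4, which also carries H4 and O9, and O9 carries H9. In partner B, C7 and N5 are joined by a double bond, N5 bears a methyl group, and C7 bears a two-carbon chain that ends in the cyano group. H4-C4 breaks and H4-C7 forms. O9-H9 breaks and H9-N5 forms. C4-O9 rises to a double bond, and C7-N5 drops to a single bond.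

The forecaster pictured H4 moving as a hydride-like fragment and H9 as a proton within one cyclic arrangement. It reasoned that O9 would donate into the forming carbonyl as H4 left. The forecaster argued that proton loss from O9 should be coupled to that departure. On the other partner, N5 taking up H9 should make C7 more electrophilic and invite H4. The forecaster thought the propyl chain would ease the departure of H4 slightly. It judged the cyano group too remote to matter much and the methyl group on N5 to be neutral. The forecaster concluded that nothing in either structure would be strongly activating. It also judged the energy balance of the step to be near even. From these points the forecaster inferred a value for the barrier. The transfer of H4 was expected to be the heavy part of the step, with H4 roughly midway between C4 and C7. The transfer of H9 was thought to be easier, so O9-H9 should be only moderately stretched. From the near balance in energy the forecaster concluded that the transition state would be central.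

For the calculated energies, unless something else is named, an energy here is an electronic energy with zero-point energy at ωB97M-V/def2-TZVP on geometries from B3LYP-D3(BJ)/def2-SVP in the gas phase and a barrier is counted from the separated molecules. The frontier orbitals of the separate partners come in here: the calculation places the HOMO of partner A at -7.2 eV at B3LYP-D3(BJ)/def2-SVP and the LUMO of partner B at -0.5 eV at B3LYP-D3(BJ)/def2-SVP. Partner B has the HOMO of partner B at -7.1 eV at B3LYP-D3(BJ)/def2-SVP, and partner A has the LUMO of partner A at 1.4 eV at B3LYP-D3(BJ)/def2-SVP. Across the two pairings, the gap from the HOMO of partner B to the LUMO of partner A at B3LYP-D3(BJ)/def2-SVP, 8.5 eV, is larger than the gap from the HOMO of partner A to the LUMO of partner B at B3LYP-D3(BJ)/def2-SVP, 6.7 eV. Between the two ends of the step stands a -5.7 kcal/mol reaction energy between the separate, relaxed molecules of the two sides, in electronic energy with zero-point energy at ωB97M-V/def2-TZVP//B3LYP-D3(BJ)/def2-SVP in the gas phase. The climb to the saddle point is a barrier that comes to 26.9 kcal/mol above the separated molecules, in electronic energy with zero-point energy at ωB97M-V/def2-TZVP//B3LYP-D3(BJ)/def2-SVP in the gas phase. The blind forecast of 38.0 kcal/mol for the barrier in electronic energy with zero-point energy above the separated molecules at ωB97M-V/def2-TZVP//B3LYP-D3(BJ)/def2-SVP in the gas phase lies 11.1 kcal/mol over the calculated value.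

Now the geometry of the bonds to hydrogen. The carbon side of partner A goes from H4-C4 at 1.11 Å at the reactant end of the path to H4-C4 at 1.27 Å at the transition state. The forecast of 1.38 Å for H4-C4 is 0.11 Å longer than the calculated value. The hydroxyl group goes from O9-H9 at 0.98 Å at the reactant end of the path to O9-H9 at 1.33 Å at the transition state. The forecast of 1.15 Å for O9-H9 is 0.18 Å shorter than the calculated value. On the receiving side, the optimised structure has H4-C7 at 1.53 Å, on the way to H4-C7 at 1.11 Å at the product end of the path. At nitrogen it has H9-N5 at 1.16 Å at the transition state, on the way to H9-N5 at 1.02 Å at the product end of the path.

A common measure of how far each bond has come is the bond order: bond orders are Wiberg bond orders in the IAO basis and charges are IAO charges, at B3LYP-D3(BJ)/def2-SVP. Between the heavy atoms, the saddle point has C4-O9 with a bond order of 1.29 at the transition state and C7-N5 with a bond order of 1.42. For the carbon-bound hydrogen, H4-C4 has covered 37% of the way to its product bond order, and H4-C7 has covered 35% of the way to its product bond order. For the hydrogen bound to oxygen, O9-H9 has covered 61% of the way to its product bond order, and H9-N5 has covered 60% of the way to its product bond order. Over the whole set, the four forming and breaking bonds have made 48% of their change in bond order on average, and the calculation has a synchronicity of 0.83 at the transition state. Along the path the bonds change in one stage. On the look of the saddle point as a whole, the blind forecast that the transition state would be central holds: the transition state is central.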